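`F[C:4]([CH:8]=[CH2:1])=[CH2:9].O=C[C:7](Cl)=[CH2:5]`

The ring of atoms in which the bonds change has six members at the transition state: C1, C8, C4, C9, C5 and C7. Four of these carbons come from the diene `C=CC(=C)F`, and two come from the alkene `C=C(Cl)C=O`. The transition state is exo, with the aldehyde's carbonyl group s-cis to the reacting C7-C5 double bond.

With its labels the diene reads `F[C:4]([CH:8]=[CH2:1])=[CH2:9]`. Its open chain runs C1, C8, C4, C9, with methylene ends at C1 and C9 and one hydrogen on C8. The fluorine atom sits on C4, an inner carbon of the chain, next to the C9 end. With its labels the alkene reads `O=C[C:7](Cl)=[CH2:5]`. It has a methylene end at C5, while its other carbon, C7, carries a chlorine atom and an aldehyde group and has no hydrogen.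

Two bonds form. C1-C7 joins the diene end remote from fluorine to the alkene carbon that bears chlorine and the aldehyde group, and C9-C5 joins the diene end beside the fluorine-bearing carbon to the methylene carbon of the alkene. C8-C4 rises to a double bond, while C1-C8, C4-C9 and C7-C5 each drop to a single bond. No bond breaks as drawn.

The product is the cyclohexene `O=C[C@@:7]1(Cl)[CH2:1][CH:8]=[C:4](F)[CH2:9][CH2:5]1`. Its ring holds three methylene groups, at C1, C9 and C5. Fluorine stays on C4, now a carbon of the ring's one double bond, and C8 is the other carbon of that double bond and keeps its hydrogen. Chlorine and the aldehyde group both stay on C7, now a ring carbon with four different substituents, drawn in one configuration. C7 and C4 stand opposite each other across the ring, linked on one side through C1 and C8 and on the other through C5 and C9.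

A card of this reaction's class is counted over 38 reactions that we have computed ourselves, each with a path that joins its two ends; each is, as drawn, a Diels-Alder reaction; all of them are computed here along the path that puts the dienophile's carbonyl, cyano or nitro group exo (away from the diene's inner carbons) and places the carbon that bears it 1,4 to the diene's substituted carbon on the new ring, and pair a 2-substituted open-chain diene with a 1,1-disubstituted alkene. Energies are electronic energies at ωB97M-V/def2-TZVP//B3LYP-D3(BJ)/def2-SVP in the gas phase; a barrier counts from the separated molecules. On the card the middle eight tenths of the barriers run from 14.9 kcal/mol to 18.5 kcal/mol, around a median of 16.8 kcal/mol. As an estimate for a member left out, the median of the others has a mean absolute error of 1.4 kcal/mol; for 82% of the members it lies within two kcal/mol. This reaction's own estimate, made without it, is 16.6 kcal/mol. Computed for this reaction itself, the barrier is 17.3 kcal/mol. This barrier lies inside the span in which eight of ten of the card's barriers lie. The estimate missed by 0.7 kcal/mol, too low; that is smaller than the card's mean error of 1.4 kcal/mol. At the saddle point, C1-C7: between 2.51 Å and 2.79 Å in eight of ten of the card's reactions, 2.61 Å by the card's estimate, 2.73 Å in the calculation; C9-C5: between 1.99 Å and 2.09 Å in eight of ten of the card's reactions, 2.04 Å by the card's estimate, 2.00 Å in the calculation. By how far its bonds have changed, this is an early transition state.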